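`c1cncc([C:5](c2cccnc2)=[O+:3][O-:6])c1.[OH2:7]`

Which of C5-O7, O6-H7 and O7-H7 have to be made, and which broken? You read that off the two sides of the reaction: `c1cncc([C:5](c2cccnc2)=[O+:3][O-:6])c1.[OH2:7]>>c1cncc([C:5](c2cccnc2)([O:3][OH:6])[OH:7])c1`. The step drawn here, read from left to right, is an addition of the O-H bond of a single water or alcohol molecule across a carbonyl oxide, computed in the gas phase.

What do you have on the left? Two separate molecules. One is the carbonyl oxide, with C5 double-bonded to O3 and O3 joined to the terminal oxygen O6. Mark the formal charges as you go: O3 is drawn with a plus, O6 with a minus. The other molecule is water, whose oxygen is O7, and H7 is one of its two hydrogens.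

And on the right? One neutral molecule, with no formal charge anywhere on it. C5 now carries a hydroxy group and a hydroperoxy group, and the hydroperoxy chain runs through O3 and O6 to end in H7.

Now the bonds. Two are new: C5-O7 joins the water oxygen to the carbon, and O6-H7 puts the hydrogen on the terminal oxygen. One is gone: O7-H7 breaks. What becomes of C5-O3? It drops to a single bond, and the plus on O3 and the minus on O6 vanish from the drawing.

What else sits at the reacting atoms? C5 bears two pyridine rings, each joined through a ring carbon meta to the nitrogen. How many neighbours does C5 have? Three on the left, four on the right. Are those four all different? No: the two rings are alike, so C5 is no stereocentre on the product side.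

In this class two molecules become one; the level is B3LYP-D3(BJ)/def2-SVP in the gas phase, for geometries and harmonic frequencies too; both reaction energies are taken between the separate, relaxed molecules of the two sides, the reactant side's energy being taken off the product side's; free energies are for ideal gases at 298.15 K, each species at 1 atm. This step's reaction energy: -40.6 kcal/mol in electronic energy, -27.7 kcal/mol in free energy; the correction is +12.9 kcal/mol. Two molecules end as one, so free motion has turned into vibration: the entropy term alone comes to +10.3 kcal/mol; the remaining +2.6 kcal/mol of the correction comes from zero-point energy and thermal enthalpy. Over 22,021 computed steps of every class in which two molecules become one (up to 28 non-hydrogen atoms), the median of the corrections is +18.1 kcal/mol and four in five fall between +16.1 kcal/mol and +19.7 kcal/mol; without a class to go by, the estimate is the electronic reaction energy plus 18.1 kcal/mol, give or take 2.0 kcal/mol. That margin comes from the classes counted, most of them cycloadditions, and does not hold for every class: many steps that join two molecules add only about 15 kcal/mol. Narrowed to this class (95 counted steps) the median correction is +15.4 kcal/mol and four in five fall between +13.6 kcal/mol and +16.6 kcal/mol; this step lies under that range. On a further step of the class the estimate of the reaction energy in free energy is its electronic reaction energy plus 15.4 kcal/mol, give or take 1.8 kcal/mol, that range's farthest reach from its median; such a margin covers the correction alone and says nothing of how accurate either reaction energy is. On this step the coarser rule gives -22.5 kcal/mol against -27.7 kcal/mol computed: 5.2 kcal/mol apart, outside the coarser rule's margin of 2.0 kcal/mol. The class's rule, worked likewise: -40.6 kcal/mol plus 15.4 kcal/mol gives -25.2 kcal/mol, 2.5 kcal/mol from the computed -27.7 kcal/mol, outside the class's margin of 1.8 kcal/mol; the nearer estimate is the class's.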